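How high is the barrier of this step, and how far does the number differ from one level of theory to another?

Let us start with the drawing: `CC(C)(C)[N+:9](=[CH2:5])[O-:3].CC(=O)O[CH:4]=[CH2:1]>>CC(=O)O[C@H:4]1[CH2:5][N:9](C(C)(C)C)[O:3][CH2:1]1`. In the left-hand molecule, N9 carries a tert-butyl group and a positive formal charge. It is double-bonded to the methylene end C5 and singly bonded to O3, which bears the negative formal charge. In the alkene, C4 carries the acetoxy group through its oxygen, and C1 is a bare methylene end. Two bonds form: C5-C4 and O3-C1. C5-N9 drops to a single bond, and C4-C1 drops to a single bond. The product holds a five-membered ring of C4, C5, N9, O3 and C1, with the acetoxy group still on C4 and the tert-butyl group still on N9.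

The step drawn here, read from left to right, is a 1,3-dipolar cycloaddition of a nitrone to an alkene.

The transition state here is the exo one, with acetoxy as the reference group, and its reacting atoms form a ring of five atoms. This saddle point and the minima on both sides were optimised at B3LYP-D3(BJ)/def2-SVP, and every other level is a single point on those geometries. What barrier does each level give? How far does each number lie from that of the geometry's own level? Here the level is B3LYP-D3(BJ)/def2-SVP in the gas phase, energies are told in electronic energy and a barrier is measured from the separated molecules, save where something else is named.

The calculation starts from a 9.2 kcal/mol barrier at B3LYP-D3(BJ)/def2-SVP in the gas phase, in electronic energy, above the separated molecules. Taking the dispersion term away leaves a 17.1 kcal/mol barrier at B3LYP/def2-SVP//B3LYP-D3(BJ)/def2-SVP in the gas phase, in electronic energy, above the separated molecules. The next single point brings a 10.3 kcal/mol barrier at M06-2X/6-31G(d)//B3LYP-D3(BJ)/def2-SVP in the gas phase, in electronic energy, above the separated molecules. The last one brings a 14.1 kcal/mol barrier at ωB97M-V/def2-TZVP//B3LYP-D3(BJ)/def2-SVP in the gas phase, in electronic energy, above the separated molecules.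

Now the reaction energies, in the same order. For the ring as drawn, the geometry's own level has a reaction energy of -29.8 kcal/mol at B3LYP-D3(BJ)/def2-SVP in the gas phase, in electronic energy, between the separate, relaxed molecules of the two sides. Next in line stands a reaction energy of -23.9 kcal/mol at B3LYP/def2-SVP//B3LYP-D3(BJ)/def2-SVP in the gas phase, in electronic energy, between the separate, relaxed molecules of the two sides. The third entry is a reaction energy of -39.8 kcal/mol at M06-2X/6-31G(d)//B3LYP-D3(BJ)/def2-SVP in the gas phase, in electronic energy, between the separate, relaxed molecules of the two sides. The series closes with a reaction energy of -34.7 kcal/mol at ωB97M-V/def2-TZVP//B3LYP-D3(BJ)/def2-SVP in the gas phase, in electronic energy, between the separate, relaxed molecules of the two sides.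

What remains are the shifts of the barrier against the geometry's own level, taken in the same order. The dispersion term comes up for the saddle point itself: at B3LYP-D3(BJ)/def2-SVP, in electronic energy, the D3(BJ) dispersion term lowers the barrier, counted from the separated molecules, by 7.9 kcal/mol. On to the next single point: from B3LYP-D3(BJ)/def2-SVP to M06-2X/6-31G(d)//B3LYP-D3(BJ)/def2-SVP the barrier, counted from the separated molecules, rises by 1.1 kcal/mol; both barriers are in electronic energy in the gas phase. And for the last of them, from B3LYP-D3(BJ)/def2-SVP to ωB97M-V/def2-TZVP//B3LYP-D3(BJ)/def2-SVP the barrier, counted from the separated molecules, rises by 4.9 kcal/mol; both barriers are in electronic energy in the gas phase.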